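Which groups sit on and next to the reacting atoms in `COC(=O)c1ccc([C:7](=[O:9])[N:8](C)[SiH3:6])cc1>>COC(=O)c1ccc(/[C:7]([O:9][SiH3:6])=[N:8]\C)cc1`? On the left, C7 is the carbonyl carbon of an amide: it carries O9, N8 and a benzene ring. N8 carries a methyl group and Si6, and Si6 bears three hydrogens. The ring has a second substituent, a methyl ester, para to C7.

The step drawn here, read from left to right, is a 1,3-shift of a silyl group from nitrogen to oxygen.

What stands on the right of the arrow? `C/[N:8]=[C:7](/[O:9][SiH3:6])c1ccc(C(=O)OC)cc1` is a silyl imidate, an isomer of `COC(=O)c1ccc([C:7](=[O:9])[N:8](C)[SiH3:6])cc1`, and neither species carries a formal charge. The methyl group stands on N8 here and the silyl group on O9.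

Which bonds are new and which are gone? Si6-O9 is a new bond on the product side. Si6-N8 is lost. Si6 passes from N8 to O9 with its three hydrogens. N8-C7 rises to a double bond, and C7-O9 drops to a single bond.

How are the two ends of the shift linked, and what does each end carry? C7 joins N8 and O9 on each side of the arrow. On the left O9 has C7 as its one partner; on the right it has C7 and Si6. N8 has three partners on the left and two on the right.

The comparison is of electronic energies in the gas phase; by reaction energy is meant the difference between the reactant and the product, each at its lowest located minimum; the geometries come from B3LYP-D3(BJ)/def2-SVP and stay the same at both levels. This step's reaction energy reads 4.7 kcal/mol at B3LYP-D3(BJ)/def2-SVP and 3.0 kcal/mol at B3LYP-D3(BJ)/def2-TZVP; that is a shift of -1.7 kcal/mol. For this class (198 counted steps), shifts run from -2.3 kcal/mol to -1.5 kcal/mol in eight cases of ten, with a median of -1.7 kcal/mol; this step, one of those counted, lies inside that span. On a further step of the class, the class's rule gives its reaction energy at B3LYP-D3(BJ)/def2-TZVP as the one at B3LYP-D3(BJ)/def2-SVP less 1.7 kcal/mol; the margin is 0.6 kcal/mol, that span's farthest reach from its median; that margin is on the change of level alone. On this step 4.7 kcal/mol less 1.7 kcal/mol gives 3.0 kcal/mol, which is the value computed at B3LYP-D3(BJ)/def2-TZVP to the tenth.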